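`C[C:7](C)=[C:9]=O.C[Si](C)(C)[C:2]#[CH:3]`

What does the group on C2 do to the barrier of `C[C:7](C)=[C:9]=O.C[Si](C)(C)[C:2]#[CH:3]>>C[Si](C)(C)[C:2]1=[CH:3][C:9](=O)[C:7]1(C)C`, with trimethylsilyl in one member and methyl in the other?

As drawn, the molecule `C[C:7](C)=[C:9]=O` carries two methyl groups on C7 and an oxygen on C9. The alkyne `C[Si](C)(C)[C:2]#[CH:3]` has a hydrogen on C3 and the trimethylsilyl group on C2, and in `C[C:2]#[CH:3]` a methyl group sits in that place. The varied group stands directly on C2, an atom that gains a bond. C7-C2 and C9-C3 are the two new bonds, C2-C3 drops from a triple to a double bond, and C7-C9 drops to a single bond. The product `C[Si](C)(C)[C:2]1=[CH:3][C:9](=O)[C:7]1(C)C` holds a four-membered ring.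

From the structures the forecaster expected C9 to reach for C3 first, while positive character would gather on C2 and the bond to C7 would close late. The forecaster reasoned that a methyl group on C2 would support that positive character and would be small enough to approach C7. It reasoned that a trimethylsilyl group on C2 would give poor support, and that its three methyl groups would press against the two on C7. The forecaster concluded that the methyl member would have the lower barrier and that a definite gap would separate the two.

Energies are given in electronic energy at ωB97M-V/def2-TZVP//B3LYP-D3(BJ)/def2-SVP in the gas phase, unless something else is named, and a barrier is counted from the separated molecules. On the order of the two members, the blind forecast that the methyl member would have the lower barrier does not hold: the barrier in electronic energy above the separated molecules at ωB97M-V/def2-TZVP//B3LYP-D3(BJ)/def2-SVP in the gas phase for the trimethylsilyl member, 23.9 kcal/mol, is lower than that for the methyl member, 27.1 kcal/mol. The blind forecast of 2.5 kcal/mol for the gap by which the methyl member would lie below the other, both barriers taken in electronic energy above the separated molecules at ωB97M-V/def2-TZVP//B3LYP-D3(BJ)/def2-SVP in the gas phase, came out 5.7 kcal/mol too large. Between the two members, the barrier in electronic energy above the separated molecules at ωB97M-V/def2-TZVP//B3LYP-D3(BJ)/def2-SVP in the gas phase of the methyl member lies 3.2 kcal/mol above that of the trimethylsilyl member.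

Bond orders are Wiberg bond orders in the IAO basis and charges are IAO charges, at B3LYP-D3(BJ)/def2-SVP. At the transition states, the bond to the varied atom is C7-C2, and here the two members are about the same in the share of its change in bond order that C7-C2 has made, the charge on C7 and the charge on C9, all at the transition state. Then comes the other new bond. In the calculation, C9-C3 has made 52% of its change in bond order at the transition state of the trimethylsilyl member, and C9-C3 has made 57% of its change in bond order at the transition state of the methyl member. Within each member, at the transition state of the trimethylsilyl member, C7-C2 is less advanced than C9-C3, and at the transition state of the methyl member, C7-C2 is less advanced than C9-C3. As for the position along the path, the transition state is early in both members.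

On the varied atom itself, the charge on C2 at the transition state of the trimethylsilyl member, -0.22 e, is more negative than that at the transition state of the methyl member, 0.09 e. Its neighbour C3 carries -0.15 e on C3 at the transition state of the trimethylsilyl member and -0.17 e on C3 at the transition state of the methyl member.

The step ends at the product, and the reaction energy in electronic energy between the separate, relaxed molecules of the two sides at ωB97M-V/def2-TZVP//B3LYP-D3(BJ)/def2-SVP in the gas phase for the trimethylsilyl member, -36.6 kcal/mol, is higher than that for the methyl member, -44.5 kcal/mol. Back at the barrier, the barrier in electronic energy above the separated molecules at B3LYP-D3(BJ)/def2-SVP in the gas phase for the methyl member, 19.8 kcal/mol, is higher than that for the trimethylsilyl member, 16.9 kcal/mol.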